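`[CH3:9][OH:8].COC[C:7](CC(C)C)=[O:2]>>[CH2:9]=[O:8].COC[C@H:7](CC(C)C)[OH:2]`

`[CH3:9][OH:8].COC[C:7](C(C)C)=[O:2]>>[CH2:9]=[O:8].COC[C@@H:7](C(C)C)[OH:2]`

Each of the two reactions drawn here, read from left to right, is an uncatalysed transfer of two hydrogens from an alcohol to a carbonyl group.

Same in both: the alcohol is methanol, and it supplies the two hydrogens that are handed over, H9 from C9 and H8 from O8. The other partner in both is a ketone whose carbonyl carbon C7 holds O2 and a methoxymethyl arm. Bond changes, alike for both members: H9-C7 forms and H8-O2 forms, while H9-C9 breaks and O8-H8 breaks. C9-O8 rises to a double bond and C7-O2 drops to a single bond. The one change between the members is the other carbon group on C7, so it sits directly on the atom that takes up H9. In the isobutyl member that group is isobutyl: a methylene on C7, then a branch carbon with two methyl groups. In the isopropyl member it is isopropyl: the branch carbon with its two methyl groups stands on C7 itself. Products: methanol becomes formaldehyde in both, and the ketone becomes a secondary alcohol, with the former H9 on C7 and the former H8 on O2. C7 ends as a stereocentre, with one configuration drawn in each product.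

No lower barrier is named where the two lie within 1.0 kcal/mol; the level and the medium stay the same throughout: B3LYP-D3(BJ)/def2-SVP, in the gas phase; for either member a barrier is the height above the separated molecules; both kinds of energy rest on the geometries computed at B3LYP-D3(BJ)/def2-SVP, and the harmonic frequencies are computed there too; the zero-point-corrected energy is the electronic energy plus the zero-point energy of the harmonic vibrations. The isobutyl member comes to a barrier of 22.3 kcal/mol in electronic energy, the isopropyl member to one of 21.5 kcal/mol, a gap of 0.8 kcal/mol: too close to call. In the zero-point-corrected energy, the isobutyl member has a barrier of 20.3 kcal/mol and the isopropyl member one of 19.2 kcal/mol, a gap of 1.1 kcal/mol with the isopropyl member as the lower. With the change of the kind of energy the isobutyl member's barrier moves by -2.0 kcal/mol and the isopropyl member's by -2.3 kcal/mol; the isopropyl member's barrier less the isobutyl member's makes a gap of -0.8 kcal/mol before the change and of -1.1 kcal/mol after, a move of 0.3 kcal/mol. With 250 pairs of 226 reactions of this class counted, 2.5 kcal/mol is the median size of a barrier's move and 0.2 kcal/mol that of a gap's; eight of ten gaps move by 0.3 kcal/mol or less; the order that is called in electronic energy, in 136 pairs, stands in the zero-point-corrected energy in 118, is turned round in none and is too close to call in 18; the count holds this pair too. When a further pair of the class is taken up, the gap in electronic energy stands for the gap in the zero-point-corrected energy, give or take 0.3 kcal/mol in eight cases of ten; a barrier by itself moves by 2.5 kcal/mol in the median, at least twice as far as a gap (0.2 kcal/mol); these numbers leave aside how near the harmonic treatment comes to the truth. The gap of this pair moves by 0.3 kcal/mol, which lies within the 0.3 kcal/mol of eight in ten; and an order that cannot be called in electronic energy is called in the zero-point-corrected energy: the lower barrier is the isopropyl member's.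

How often such an estimate holds was counted on some computed cases of the class; for further cases it may hold less often.

Outside that comparison, on the same geometries, the more reliable ωB97M-V/def2-TZVP gives electronic barriers of 31.3 kcal/mol for the isobutyl member and 30.2 kcal/mol for the isopropyl member.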